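`CCc1ccc[n:5][c:8]1[N:1]=[N+:7]=[N-:3]>>CCc1ccc[n:5]2[c:8]1[n:1][n:7][n:3]2`

`c1coc(-c2ccc[n:5][c:8]2[N:1]=[N+:7]=[N-:3])c1>>c1coc(-c2ccc[n:5]3[n:3][n:7][n:1][c:8]23)c1`

The pair shown is made of two reactions of a single class: each time, from left to right as drawn, an azide-tetrazole ring closure.

The single change between the two structures is one group: the ethyl member bears an ethyl group where the 2-furyl member bears a 2-furyl group, a five-membered ring of four carbons and one oxygen, joined through the carbon next to that oxygen. On the left-hand side of each reaction stands a six-membered ring of the nitrogen N5 and five carbons. C8, bonded to N5, carries an open azide chain that starts at N1, runs through N7 and ends at N3; N7 bears a formal positive charge and N3 a formal negative one. On the right-hand side, a five-membered ring of N5, N3, N7, N1 and C8 shares N5 and C8 with the six-membered ring. One new bond closes that ring: N5-N3 forms. No bond drawn on the left-hand side is gone on the right-hand side, and the two formal charges are absent there. The changed group sits on the ring carbon next to C8, on both sides of both reactions; it stands on none of the labelled atoms.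

Lower means more negative or less positive, and a lower member is named only where the two differ by more than 1.0 kcal/mol; one definition serves both members: right-hand side less left-hand side, taken between the reactant and the product, each at its lowest located minimum; only the level changes; the reaction energies stay electronic and in the gas phase; reactants and products keep the structures optimised at B3LYP-D3(BJ)/def2-SVP, at whichever level their energy is computed.

The reaction energies at B3LYP/def2-SVP are 0.2 kcal/mol (the ethyl member) and -1.2 kcal/mol (the 2-furyl member); the 2-furyl member's reaction energy is the lower of the two, by 1.4 kcal/mol.

For the reaction energy at B3LYP-D3(BJ)/def2-SVP the calculation returns -0.3 kcal/mol for the ethyl member and -1.7 kcal/mol for the 2-furyl member; the 2-furyl member's reaction energy is the lower of the two, by 1.4 kcal/mol.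

The 2-furyl member's reaction energy less the ethyl member's equals the energy of an exchange on paper, in which the 2-furyl member's reaction runs forwards and the ethyl member's backwards.

Putting B3LYP-D3(BJ)/def2-SVP in place of B3LYP/def2-SVP shifts the ethyl member's reaction energy by -0.5 kcal/mol and the 2-furyl member's by -0.5 kcal/mol; the difference is -1.4 kcal/mol both times: unchanged to the tenth.

For 447 counted pairs from 391 reactions of the class, the median shift of a reaction energy is 0.7 kcal/mol in size, the median change of a difference 0.1 kcal/mol; eight in ten differences change by 0.1 kcal/mol or less; ranking is possible at B3LYP/def2-SVP for 166 pairs: at B3LYP-D3(BJ)/def2-SVP the ranking comes out the same in 159, opposite in none, too close to call in 7; the pairs counted for the class include this pair.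

If a pair is a new one of this class, carry the difference at B3LYP/def2-SVP over unchanged; eight times out of ten the difference at B3LYP-D3(BJ)/def2-SVP lies within 0.1 kcal/mol of that; in 159 of the 166 ranked pairs the lower member stays the same; single reaction energies are shifted at least twice as much, 0.7 kcal/mol against 0.1 kcal/mol in the median; agreement between the two settings is counted; the accuracy of either level is a separate matter.

The rule holds exactly here: the difference is the same to the tenth at both settings; the 2-furyl member stays the lower member, at B3LYP/def2-SVP and at B3LYP-D3(BJ)/def2-SVP.

How often such an estimate holds was counted on some computed cases of the class; for further cases it may hold less often.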